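Let me start with the drawing. The step as drawn is `CS[C:2](=[S:5])[O:7][C:6]1(C(F)(F)F)CC[CH2:3]1>>CS[C:2]([SH:5])=[O:7].FC(F)(F)[C:6]1=[CH:3]CC1`. I begin at C6. It bears the trifluoromethyl group and O7, and it sits in a four-membered ring. C3 is its ring neighbour and carries H3. O7 is bonded to C2. C2 is double-bonded to S5 and also carries a second sulfur with a methyl group on it.

As drawn, from left to right, this step is a Chugaev elimination.

Now I commit to the bonds. H3 has to travel from C3 to S5. H3-S5 forms. H3-C3 breaks, and C6-O7 breaks. C3-C6 rises to a double bond. O7-C2 rises to a double bond, and C2-S5 drops to a single bond. That leaves two molecules, `CS[C:2](=[O:7])[SH:5]` and `FC(F)(F)[C:6]1=[CH:3]CC1`. At the saddle point the reacting atoms H3, S5, C2, O7, C6 and C3 form a ring of six atoms.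

Next I fix where the structures come from. The saddle point and the minima on both sides were optimised at B3LYP-D3(BJ)/def2-SVP. Every other level I use is a single point on those structures.

Three questions are open for me. How high is the barrier? What reaction energy comes with it? What does each other level give for this same saddle point?

The setting, unless another is named: electronic energy, B3LYP-D3(BJ)/def2-SVP, the gas phase, with a barrier measured from the reactant at its lowest located minimum. The calculation gives a barrier that comes to 36.6 kcal/mol in electronic energy above the reactant at its lowest located minimum at B3LYP-D3(BJ)/def2-SVP in the gas phase. Beside it I note a reaction energy of 17.6 kcal/mol in electronic energy between the separate, relaxed molecules of the two sides at B3LYP-D3(BJ)/def2-SVP in the gas phase.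

I take the levels one at a time, and I start with M06-2X/6-311+G(d,p). On those geometries I get a barrier that comes to 44.0 kcal/mol in electronic energy above the reactant at its lowest located minimum at M06-2X/6-311+G(d,p)//B3LYP-D3(BJ)/def2-SVP in the gas phase. For the two sides I write down a reaction energy of 17.1 kcal/mol in electronic energy between the separate, relaxed molecules of the two sides at M06-2X/6-311+G(d,p)//B3LYP-D3(BJ)/def2-SVP in the gas phase. Now the shift against the level of the geometry. In electronic energy in the gas phase, the change from B3LYP-D3(BJ)/def2-SVP to M06-2X/6-311+G(d,p)//B3LYP-D3(BJ)/def2-SVP raises the barrier, counted from the reactant at its lowest located minimum, by 7.4 kcal/mol.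

I move on to PBE0-D3(BJ)/def2-TZVP. Here I get a barrier that comes to 37.8 kcal/mol in electronic energy above the reactant at its lowest located minimum at PBE0-D3(BJ)/def2-TZVP//B3LYP-D3(BJ)/def2-SVP in the gas phase. The two sides come out with a reaction energy of 14.3 kcal/mol in electronic energy between the separate, relaxed molecules of the two sides at PBE0-D3(BJ)/def2-TZVP//B3LYP-D3(BJ)/def2-SVP in the gas phase. One shift remains for me to write down. In electronic energy in the gas phase, the change from B3LYP-D3(BJ)/def2-SVP to PBE0-D3(BJ)/def2-TZVP//B3LYP-D3(BJ)/def2-SVP raises the barrier, counted from the reactant at its lowest located minimum, by 1.2 kcal/mol.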